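The bonds to make and break in `F[B:4](F)[CH2:5]/[CH:6]=[CH:8]/c1ccccc1>>F[B:4](F)[C@H:8](c1ccccc1)[CH:6]=[CH2:5]`: B4-C8 forms and B4-C5 breaks. As drawn, from left to right, this step is a 1,3-borotropic shift of an allylboron compound.

Going through the reactant from the left. B4 carries two fluorines and one carbon, C5, which gives it three neighbours and no formal charge. C5 is a methylene carbon with two hydrogens, joined to B4 on one side and to C6 on the other. C6 bears one hydrogen and is double-bonded to C8. C8 bears one hydrogen and the phenyl group. The double bond is drawn trans, with C5 and the phenyl group on opposite sides of it. So the boron sits at one end of the three-carbon chain C5, C6, C8, and the phenyl group sits at the other end.

Now the product. The chain is still there, in the same atom order, and B4 still has its two fluorines, but its one carbon neighbour is now C8. C8 has four different groups on it: B4, the phenyl group, a hydrogen and C6. It is drawn as a stereocentre with one definite configuration. C5 is now a terminal methylene carbon with two hydrogens and no bond to boron.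

The carbon frame has to adjust to that: C5-C6 rises to a double bond and C6-C8 drops to a single bond. Reactant and product are isomers, a single molecule on each side, so nothing enters or leaves. The two fluorines and the phenyl group keep their bonds as drawn.

What sits at the reacting atoms, then: at C5, the carbon that gives up the boron, only hydrogens; at C8, the carbon that takes it, the phenyl group and a hydrogen; at C6, in the middle, one hydrogen. In the reactant the phenyl group is attached directly to the double bond. In the product C8 stands between the phenyl group and the double bond.

Counted from the minimum at the reactant end of the path, the energies are electronic, at B3LYP-D3(BJ)/def2-SVP in the gas phase; how far a bond has come is measured by the share made of its change in Wiberg bond order from end to end of the path. 32.6 kcal/mol is the barrier, +6.2 kcal/mol the reaction energy. The saddle point in numbers: B4-C8 1.81 Å (bond order 0.53) and B4-C5 1.87 Å (bond order 0.49). There the two forming and breaking bonds have come 53% of their way on the mean; in its class, 142 steps computed alike, the median is 54% and eight of ten lie between 50% and 59%: this step lies inside that span. Of these steps the half with a reaction energy of +4.5 kcal/mol or under has its saddle points at a median of 52%, the other half at 54%: in this class the bonds have come less far at the saddle points of the less uphill steps; this step is of the more uphill half. Its class beside two others computed alike, in the order of their median reaction energies; each gives that median and the median of how far the bonds have come at the saddle points: 1,479 steps of the kind a 1,3-dipolar cycloaddition of a nitrile oxide to an alkene: -34.6 kcal/mol, 26%; 47 steps of the kind an uncatalysed four-centre hydrosilylation of an imine: -28.6 kcal/mol, 46%; this step's own class, 142 steps: +4.5 kcal/mol, 54%. In this step's class the bonds have come within 5 points of the class's median in eight of ten or more of the steps: so much to allow for on a next step of the class; less far the less uphill that next step is. At the more reliable ωB97M-V/def2-TZVP the median reaction energy for the 1,3-dipolar cycloaddition of a nitrile oxide to an alkene would be about -45 kcal/mol in place of -34.6 kcal/mol.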